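`C[CH:3]=[CH2:1].[H]/N=[CH:4]/[O:5]C`

The bonds to be made and broken run between C1, C3, C4 and O5 in `C[CH:3]=[CH2:1].[H]/N=[CH:4]/[O:5]C>>[H]/N=[CH:4]/[CH:3](C)[CH2:1][O:5]C`. The steps classed with this one are steps that start from two molecules, taken from a public data set and computed anew; they share one pattern of bonds with it: a carbon-carbon bond forms, a carbon-oxygen bond forms, a carbon-oxygen bond breaks and a carbon-carbon double bond becomes a single bond. Membership goes by the changing bonds and by which of them share an atom, not by what else the molecules bear; the largest member has 10 non-hydrogen atoms. Each reactant is neutral as drawn, and neither contains a ring. Propene carries its double bond between C1, a terminal methylene end with two hydrogens, and C3, which bears one hydrogen and the methyl group. The other molecule is methyl formimidate: C4 bears one hydrogen, a double bond to a nitrogen that carries its own hydrogen, and a single bond to O5, and O5 bears a methyl group. C4-C3 forms, joining the imidate carbon to the substituted end of the alkene. O5-C1 forms at the methylene end. C4-O5 breaks, and C3-C1 drops to a single bond. At the saddle point the reacting atoms C1, C3, C4 and O5 form a ring of four atoms. New in the product `[H]/N=[CH:4]/[CH:3](C)[CH2:1][O:5]C` are the links from C4 to C3 and from O5 to C1: C3 now carries the imine carbon C4 beside its methyl group and hydrogen, C1 carries the methoxy oxygen O5 and two hydrogens, and C4 carries C3 in place of O5. On geometries from B3LYP-D3(BJ)/def2-SVP throughout: electronic energies in the gas phase, with barriers from the separated molecules. 68.4 kcal/mol at B3LYP/def2-SVP, 62.9 kcal/mol at B3LYP-D3(BJ)/def2-SVP: this step's barrier moves by -5.5 kcal/mol between the two. Over 179 steps of the class, computed alike, that change has a median of -6.4 kcal/mol; its middle eight tenths run from -8.1 kcal/mol to -5.2 kcal/mol: this step lies inside that span. For a next step of this class computed alike, add the class's median to its barrier at B3LYP/def2-SVP and allow 1.7 kcal/mol either way for the barrier at B3LYP-D3(BJ)/def2-SVP: the sum lay that near in eight of ten or more of the steps counted. With nothing added this step's barrier at B3LYP/def2-SVP lies 5.5 kcal/mol from the one at B3LYP-D3(BJ)/def2-SVP; the class's median brings it to 62.0 kcal/mol, which is 0.9 kcal/mol off: within the allowance. This step belongs to the 179 steps counted.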